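Start with the groups, which you can read straight off the drawing of the reaction: `C[C:9](Cl)=[C:6]=O.C[C:2](Cl)=[C:7]=O>>C[C@:9]1(Cl)[C:6](=O)[C@@:2](C)(Cl)[C:7]1=O`. The step drawn here, read from left to right, is a [2+2] cycloaddition of two ketenes to a cyclobutane-1,3-dione.

What sits on the reacting atoms? Both starting molecules are one compound, `CC(Cl)=C=O`, drawn twice and labelled apart, as `C[C:9](Cl)=[C:6]=O` and `C[C:2](Cl)=[C:7]=O`. In the one, C9 carries a methyl group and a chlorine atom and is double-bonded to C6. C6 carries no substituent at all: its two neighbours are C9 and an oxygen atom, each joined by a double bond. In the other, C2 carries the same pair of groups, a methyl group and a chlorine atom, and is double-bonded to C7, and C7 in turn is double-bonded to its oxygen atom.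

Which bonds change, then? You pair the substituted carbon of each molecule with the oxygen-bearing carbon of the other. C9-C7 forms, and C6-C2 forms: two new carbon-carbon bonds, each joining one molecule to the other. C9-C6 drops to a single bond, and C2-C7 drops to a single bond. Both carbon-oxygen double bonds are still drawn double on the right-hand side.

And what is new in the product? A ring of four carbons, running C9, C6, C2, C7 and back to C9. C9 and C2 each now bear a methyl group, a chlorine atom and two ring bonds, and the drawing gives each a defined configuration. C6 and C7 are the two ring ketone carbons, each bearing its oxygen atom.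

Counted from the separated molecules: electronic energies, gas phase, geometries from B3LYP-D3(BJ)/def2-SVP throughout. From B3LYP-D3(BJ)/def2-SVP to B3LYP-D3(BJ)/def2-TZVP this step's barrier goes from 6.8 kcal/mol to 11.3 kcal/mol: by +4.5 kcal/mol. The class's own record, 99 steps computed alike: a median move of +3.0 kcal/mol, eight of ten from +1.7 kcal/mol to +4.0 kcal/mol: this step lies over the upper end of that span. Add the class's median to a barrier at B3LYP-D3(BJ)/def2-SVP: in eight of ten or more of these steps the sum lay within 1.3 kcal/mol of the barrier at B3LYP-D3(BJ)/def2-TZVP; on a next step of the class allow for as much. For this step the sum is 9.8 kcal/mol and the barrier at B3LYP-D3(BJ)/def2-TZVP 11.3 kcal/mol: 1.5 kcal/mol apart, outside the allowance; without the median added the miss is 4.5 kcal/mol; this step is one of the 99 steps counted.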